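`[H]/N=[CH:7]\[C:3](=C)C.O[OH:9]`

You have an imine carbon, C7, which bears one hydrogen and a double bond to a nitrogen with its own hydrogen, and right next to it C3, which bears a methyl group and a double bond to a methylene end: `[H]/N=[CH:7]\[C:3](=C)C.O[OH:9]>>C=[CH:3]C.[H]/N=[CH:7]\[O:9]O`. What changes in this step is this: a carbon-hydrogen bond forms, a carbon-oxygen bond forms, a carbon-carbon bond breaks and a hydrogen-oxygen bond breaks; the class of this step holds steps that start from two molecules, taken from a public data set and computed anew, that share one pattern of such changes with it. The sorting looks at the changing bonds and at which of them share an atom, at nothing beyond in the molecules; the members hold up to 10 non-hydrogen atoms.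

What is the partner? It is hydrogen peroxide, and its O9 bears H9 on one side and the second oxygen, with a hydrogen of its own, on the other. Which bonds change, and between which atoms? In the first molecule C3-C7 breaks, the single bond that joins the two double-bonded ends. In the peroxide O9-H9 breaks. Across the two molecules C3-H9 forms and C7-O9 forms. Where do the four reacting atoms stand at the saddle point? C3, C7, O9 and H9 make up a ring of four atoms. And what comes out? C3 now bears the former H9, and that molecule is propene; C7 now bears O9, so the imine carbon carries a hydroperoxy group, `[H]/N=C\OO`.

Gas phase, electronic energies, barriers from the separated molecules; the geometries come from B3LYP-D3(BJ)/def2-SVP. This step's barrier is 71.1 kcal/mol at B3LYP-D3(BJ)/def2-SVP and 80.8 kcal/mol at ωB97M-V/def2-TZVP: it moves by +9.7 kcal/mol. In its class, 69 steps computed alike, the same change comes to +8.8 kcal/mol in the median and to between +6.8 kcal/mol and +10.3 kcal/mol in eight of ten: this step lies inside that span. Take the barrier at B3LYP-D3(BJ)/def2-SVP of a next step computed alike and add the median of its class; the barrier at ωB97M-V/def2-TZVP should lie within 2.0 kcal/mol of that: eight of ten or more of the counted steps lay inside. If nothing is added, this step's barrier at B3LYP-D3(BJ)/def2-SVP is 9.7 kcal/mol off the one at ωB97M-V/def2-TZVP; once the median is added the distance is 0.9 kcal/mol (the sum: 79.9 kcal/mol): within the allowance. This step belongs to the 69 steps counted.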